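`CO[c:3]1o[cH:2][cH:9][cH:5]1.O=[N+]([O-])[CH:4]=[CH2:7]>>CO[C@:3]12O[C@H:2]([CH:9]=[CH:5]1)[C@H:4]([N+](=O)[O-])[CH2:7]2`

`CO[c:3]1o[cH:2][cH:9][cH:5]1.O=C(C(F)(F)F)[CH:4]=[CH2:7]>>CO[C@@:3]12O[C@@H:2]([CH:9]=[CH:5]1)[C@@H:4](C(=O)C(F)(F)F)[CH2:7]2`

The two reactions drawn here belong to one class: read from left to right, each is a Diels-Alder reaction.

One group separates the two structures: C4 bears a nitro group in the nitro member and a trifluoroacetyl group in the trifluoroacetyl member. The diene is the same in both, a furan with its ring oxygen bonded to C2 and C3. C9 and C5 complete the five-membered ring, C3 carries a methoxy group, and C2, C9 and C5 carry one hydrogen each. The dienophile is a terminal alkene with the double bond C7-C4, in which C7 is a methylene end and C4 carries one hydrogen and the varied group. In the nitro member this partner is nitroethene, with the nitrogen of the nitro group bonded to C4. In the trifluoroacetyl member it is a vinyl ketone, whose carbonyl carbon is bonded to C4 and to a trifluoromethyl group. In both reactions two bonds form, C3-C7 and C2-C4, and none breaks as drawn. C3-C5 drops to a single bond, C9-C2 drops to a single bond, C5-C9 rises to a double bond, and C7-C4 drops to a single bond. The varied group sits directly on a reacting atom. C4 is one end of the new bond C2-C4. Each product is bicyclic: C3, C5, C9, C2, C4 and C7 make a six-membered carbon ring, and the oxygen of the furan bridges C2 and C3. C3 keeps the methoxy group and C4 the varied group.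

For either member a barrier is the height above the separated molecules; a gap is called only where it is larger than 1.0 kcal/mol; no structure is optimised anew for either level: the geometries are those of B3LYP-D3(BJ)/def2-SVP; the kind of energy and the medium stay the same throughout: electronic energy, in the gas phase.

For the nitro member the barrier at B3LYP-D3(BJ)/def2-SVP is 10.3 kcal/mol, for the trifluoroacetyl member it is 7.8 kcal/mol, a gap of 2.5 kcal/mol with the trifluoroacetyl member as the lower.

At ωB97M-V/def2-TZVP the barrier is 14.6 kcal/mol for the nitro member and 13.2 kcal/mol for the trifluoroacetyl member; between the two lies a gap of 1.4 kcal/mol, the trifluoroacetyl member being the lower.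

Set against B3LYP-D3(BJ)/def2-SVP, ωB97M-V/def2-TZVP moves the nitro member's barrier by +4.3 kcal/mol and the trifluoroacetyl member's by +5.4 kcal/mol; with its sign, as the trifluoroacetyl member's barrier less the nitro member's, the gap reads -2.5 kcal/mol and then -1.4 kcal/mol: a move of 1.1 kcal/mol.

With 3,504 pairs of 3,747 reactions of this class counted, barriers move by 6.8 kcal/mol in the median, gaps by 0.4 kcal/mol, each taken without its sign; in eight of ten pairs the gap moves by 0.8 kcal/mol at most; of the 2,050 pairs whose gap is called at B3LYP-D3(BJ)/def2-SVP, the order is kept at ωB97M-V/def2-TZVP by 1,708, turned round by 3 and too close to call for 339; the count holds this pair too.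

For a further pair of this class, carry the gap over from B3LYP-D3(BJ)/def2-SVP to ωB97M-V/def2-TZVP unchanged and allow 0.8 kcal/mol, which covers eight cases of ten; against a gap's 0.4 kcal/mol, a barrier's own median move is 6.8 kcal/mol: twice as much or more; these numbers leave aside how near either level comes to the truth.

This pair's own move of the gap, 1.1 kcal/mol, lies beyond the 0.8 kcal/mol of eight in ten; the order of the two holds, with the trifluoroacetyl member the lower at B3LYP-D3(BJ)/def2-SVP as at ωB97M-V/def2-TZVP.

How often such an estimate holds was counted on some computed cases of the class; for further cases it may hold less often.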